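Bonds to make and break, read off `CC(C)[C@H:9]([CH:4]=[CH2:8])[N+:5](C)(C)[O-:1]>>CC(C)/[CH:9]=[CH:4]/[CH2:8][O:1][N:5](C)C`: C8-O1 forms and C9-N5 breaks. As drawn, from left to right, this step is a [2,3]-Meisenheimer rearrangement of an allylic amine oxide. The reactant is an open-chain amine oxide: its nitrogen, N5, carries a formal positive charge and two methyl groups, and its oxygen, O1, carries a formal negative charge. N5 is also bonded to C9, a stereocentre as drawn, which holds a hydrogen, an isopropyl group and the vinyl group made up of C4 and C8, with C8 as the methylene end. Along the three-carbon chain, C8-C4 drops to a single bond and C4-C9 rises to a double bond. The product is a neutral hydroxylamine ether with no formal charges, in which O1 links N5 to the methylene carbon C8. C9 is now an alkene carbon bearing a hydrogen and the isopropyl group, with its stereocentre gone. The double bond is drawn trans, with the isopropyl group and C8 on opposite sides. As its zero a barrier has the reactant at its lowest located minimum; a solvent model enters by single points alone, on the geometries optimised in the gas phase; the barriers told here are electronic energies, all at B3LYP-D3(BJ)/def2-SVP. This step's barrier stands at 13.9 kcal/mol in a conductor-like polarizable continuum model of acetonitrile and at 12.8 kcal/mol in the SMD (solvation model based on density) continuum model of acetonitrile; the shift with the change of model is -1.1 kcal/mol. Across the 89 steps counted in this class, the median shift of the barrier is -1.0 kcal/mol; eight of ten lie between -1.5 kcal/mol and -0.8 kcal/mol; this step is one of the counted; it lies within that span. As for a further step of this class, its barrier in the conductor-like model of acetonitrile less 1.0 kcal/mol stands for the one in the SMD model of acetonitrile, in most cases within 0.5 kcal/mol, the farthest that the span runs from its median; the margin tells how well the one model's barrier can stand in for the other's, nothing on either model's accuracy. Worked through for this step, 13.9 kcal/mol less 1.0 kcal/mol equals 12.9 kcal/mol; computed in the SMD model of acetonitrile, the barrier is 12.8 kcal/mol; the two lie 0.1 kcal/mol apart, inside the margin; with nothing taken off the gap would be 1.1 kcal/mol.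

How often such an estimate holds was counted on some computed cases of the class; for further cases it may hold less often.

On the same geometries the more reliable ωB97M-V/def2-TZVP puts this step's gas-phase barrier 9.3 kcal/mol higher than B3LYP-D3(BJ)/def2-SVP does.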